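On seeing `C1(C)([C@@H]2[C@]([C@@H](C(C)=CC2)CC/C(=C/[C@H]([C@H]2[c:2]3[cH:4][c:1](OC)cc(OC)c3C(CC2)=O)O)C)(CCC1)C)C.[CH3:6]>>[C@@H]1([C@@H](/C=C(/CC[C@@H]2C(C)=CC[C@H]3[C@]2(CCCC3(C)C)C)C)O)CCC(=O)C2C(=C[C:1](OC)[C@@H:4]([C:2]1=2)[CH3:6])OC`, the forecaster thought of a cost: the new bond at C4 should take the aromatic character from the ring.

As drawn, the step is an attack of a small carbon radical at a carbon of a six-membered aromatic ring.

As drawn, C4 carries a hydrogen and is bonded to C1 and C2, and C1 bears a methoxy group. In the drawn product, C4 also carries the methyl group, and C1-C4 and C2-C4 are single bonds. The one bond that forms is C4-C6.

How high should the barrier be? The forecaster reasoned from methyl addition to plain benzene as the simplest comparison. It expected the substitution pattern to help slightly. The unpaired electron in the adduct should spread over C1, C2 and the carbon para to C4. The forecaster assumed that methoxy groups on two of those positions would stabilize the radical by lone-pair donation. It mistakenly expected some further conjugation of the radical with the carbonyl group, which is attached meta to C4, where the unpaired electron does not spread. The forecaster judged the methyl radical to be nearly neutral in polarity, so the ring should gain no large polar advantage. Long-range dispersion with the large substrate might lower the barrier slightly. The forecaster concluded that the barrier should lie a little below the one for benzene.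

And how long should the forming bond be? The forecaster reasoned that the lost aromatic character would make the step only moderately exothermic. It expected an early-to-middle transition state with a long C4-C6 bond.

How large is the barrier, then? The zero is the separated molecules, with gas-phase electronic energy. The neural network potential OrbMol v2 supplied both energies and geometries. In the calculation this addition has a 7.6 kcal/mol barrier. The blind guess of 8.0 kcal/mol for the barrier lies 0.4 kcal/mol over the calculated value. The path was traced from one starting conformer.

What does the step yield as a whole? The computation shows a -14.5 kcal/mol reaction energy, between the isolated, relaxed molecules of the two sides.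

How do the ring bonds at C4 compare across the three structures? The aromatic ring shows C1-C4 at 1.39 Å in the path's first minimum and C2-C4 measuring 1.38 Å at the reactant end of the path. Next come C1-C4 measuring 1.42 Å at the transition state and C2-C4 measuring 1.41 Å in the transition structure. Then come C1-C4 measuring 1.50 Å at the end of the path and C2-C4 measuring 1.51 Å at the product end.

That leaves the new bond. It shows C4-C6 of length 1.55 Å at the path's end. For the same bond the computation gives C4-C6 measuring 2.16 Å in the transition state. The guess of 2.27 Å for C4-C6 is 0.11 Å longer than the calculated value. The potential was trained to match ωB97M-V in def2-TZVPD. To match DFT on like steps, the energy of the separated reactants was raised by four tenths of a kcal/mol.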